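Can you take me through this step from its structures, and tell me how it stands in its class?

Gladly: begin with the groups beside the reacting atoms in the reaction as drawn, `O=C1CC[N+:3](=[CH2:6])[N-:7]1.CN(C)C(=O)[C:9]#[CH:8]>>CN(C)C(=O)[C:9]1=[CH:8][CH2:6][N:3]2CCC(=O)[N:7]21`.

As drawn, from left to right, this step is a 1,3-dipolar cycloaddition of an azomethine imine to an alkyne.

The azomethine imine is a cyclic molecule, and its five-membered ring holds two neighbouring nitrogens, a carbonyl carbon and two methylene carbons. N7 carries the formal negative charge and is bonded directly to that carbonyl carbon. N3 carries the formal positive charge, is bonded to one of the ring methylene carbons, and is doubly bonded to C6, a methylene end outside the ring. The alkyne is terminal: C8 carries one hydrogen, and C9 carries the carbonyl carbon of a dimethylamide group.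

On the product side stands one neutral molecule, made of two five-membered rings that share a nitrogen-nitrogen bond. C6-C8 is a new bond, and N7-C9 is a new bond. As drawn, no bond is gone: C6-N3 drops to a single bond, and C8-C9 drops from a triple to a double bond. The formal charges on N3 and N7 are gone. In the new ring, C6 links N3 to C8, and C9, bearing the dimethylamide group, is bonded to N7 and doubly bonded to C8.

Reaction energies are differences between the separate, relaxed molecules of the two sides; both levels are run on one set of geometries, from B3LYP-D3(BJ)/def2-SVP; the comparison is of electronic energies in the gas phase.

This step's reaction energy is -53.2 kcal/mol at B3LYP/def2-SVP and -61.8 kcal/mol at B3LYP-D3(BJ)/def2-SVP, a shift of -8.6 kcal/mol.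

Within the class, over 137 counted steps, shifts run from -9.4 kcal/mol to -6.8 kcal/mol in eight cases of ten, with a median of -7.9 kcal/mol; this step is among those counted and lies inside that span.

For a further step of this class, the reaction energy at B3LYP-D3(BJ)/def2-SVP is estimated as the one at B3LYP/def2-SVP less 7.9 kcal/mol, allowing 1.5 kcal/mol, that span's farthest reach from its median; it is the shift's spread that the margin measures: how near either level comes to the true value is another matter.

Worked on this step, -53.2 kcal/mol less 7.9 kcal/mol makes -61.1 kcal/mol; the value computed at B3LYP-D3(BJ)/def2-SVP is -61.8 kcal/mol; the difference, 0.7 kcal/mol, is inside the margin.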